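A: The forecaster saw the structures and the bonds that change, along with the level and the medium. It saw no number from the calculation. The step in front of it was `c1cc([C:4](=[O:2])/[CH:9]=[CH:3]\[O:6][SiH3:5])co1>>c1cc(/[C:4]([O:2][SiH3:5])=[CH:9]/[CH:3]=[O:6])co1`.

B: What can anyone read off that drawing?

A: On the left the silyl group sits on O6, the oxygen on C3. C3 is double-bonded to C9, C9 is joined to C4, and C4 carries the furan ring and the carbonyl oxygen O2. On the right the silyl group sits on O2, and O6 is the oxygen of an aldehyde. So O2-Si5 forms and O6-Si5 breaks. C4-C9 rises to a double bond and C3-O6 rises to a double bond, while O2-C4 drops to a single bond and C9-C3 drops to a single bond.

B: And the name of the step?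

A: The step drawn here, read from left to right, is a 1,5-shift of a silyl group between the two oxygens of a silyl enol ether of a 1,3-dicarbonyl compound.

B: What did the forecaster make of those structures?

A: The forecaster pictured both oxygens on the same side of the chain, with silicon becoming five-coordinate between them. It pictured the two oxygens at the apical positions of a trigonal bipyramid and the three hydrogens in the equatorial plane, which is mistaken, since the short chain that joins the oxygens lets them take only neighbouring positions on silicon.

B: How high would that climb be?

A: The forecaster reasoned that silicon would take a fifth ligand readily. It expected oxygen to serve well in an apical position, and it thought that the three hydrogens on silicon would add no penalty. The step should then come with a low barrier.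

B: And the saddle point itself?

A: The forecaster judged that the furan ring would be better placed on the ketone, so the step should be mildly uphill. The saddle point should be central. Both silicon-oxygen bonds should be stretched beyond a normal single bond there, and the two should be nearly equal, with the forming bond a little shorter than the breaking one.

B: Now the calculation. How do the two ends of the path compare?

A: Energies are given in electronic energy with zero-point energy at ωB97M-V/def2-TZVP//B3LYP-D3(BJ)/def2-SVP in the gas phase, unless something else is named, and a barrier is counted from the minimum at the reactant end of the path. For the whole step the calculation has a reaction energy in electronic energy with zero-point energy between the minima at the two ends of the path at ωB97M-V/def2-TZVP//B3LYP-D3(BJ)/def2-SVP in the gas phase that comes to 0.5 kcal/mol.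

B: And the climb?

A: The path passes over a 5.2 kcal/mol barrier in electronic energy with zero-point energy above the minimum at the reactant end of the path at ωB97M-V/def2-TZVP//B3LYP-D3(BJ)/def2-SVP in the gas phase. The blind forecast of 20.0 kcal/mol for the barrier in electronic energy with zero-point energy above the minimum at the reactant end of the path at ωB97M-V/def2-TZVP//B3LYP-D3(BJ)/def2-SVP in the gas phase lies 14.8 kcal/mol over the calculated value.

B: Now the silicon-oxygen bonds. What do they measure at the two ends?

A: The optimised structures have O6-Si5 at 1.72 Å at the reactant end of the path and O2-Si5 at 1.72 Å at the product end of the path.

B: And at the saddle point?

A: The forming bond stands with O2-Si5 at 1.91 Å at the transition state. The forecast of 1.95 Å for O2-Si5 is 0.04 Å longer than the calculated value and counts as a hit. The breaking bond stands with O6-Si5 at 1.90 Å. The forecast of 1.98 Å for O6-Si5 is 0.08 Å longer than the calculated value and counts as a hit.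

B: What do the charges on those three atoms do?

A: Bond orders are Wiberg bond orders in the IAO basis and charges are IAO charges, at B3LYP-D3(BJ)/def2-SVP. On the oxygen that starts with silicon, the calculation has O6 with a charge of -0.52 e at the reactant end of the path and then O6 with a charge of -0.45 e at the transition state. The other oxygen shows O2 with a charge of -0.46 e at the reactant end of the path and then O2 with a charge of -0.48 e at the transition state. Silicon shows Si5 with a charge of 0.87 e at the reactant end of the path and then Si5 with a charge of 0.85 e at the transition state.

B: And the bond orders at the saddle point?

A: The two bonds to silicon have an O2-Si5 bond order of 0.47 and an O6-Si5 bond order of 0.48. The carbon-carbon bonds of the chain have a C4-C9 bond order of 1.30 and a C9-C3 bond order of 1.42. The two carbon-oxygen bonds have a C3-O6 bond order of 1.41 and an O2-C4 bond order of 1.37.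

B: How far have the bonds to silicon come, then?

A: O2-Si5 has covered 60% of the way to its product bond order, and O6-Si5 has covered 39% of the way to its product bond order. The two forming and breaking bonds have made 50% of their change in bond order on average. Along the path the bonds change in one stage. The blind forecast that the transition state would be central holds: the saddle point is central.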